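`[H]/N=[CH:7]\[CH2:4]C1(C)CO1.C[OH:2]`

Which groups stand at the reacting atoms? C7 is the imine carbon of `[H]/N=[CH:7]\[CH2:4]C1(C)CO1`: it carries one hydrogen and a double bond to a nitrogen that bears a hydrogen. C4 is a methylene carbon between C7 and the ring carbon of an epoxide, and that ring carbon also bears a methyl group. The partner is methanol, `C[OH:2]`, where O2 holds a methyl group and H2. The reaction as drawn is `[H]/N=[CH:7]\[CH2:4]C1(C)CO1.C[OH:2]>>[H]/N=[CH:7]\[O:2]C.CC1([CH3:4])CO1`.

In this step a carbon-hydrogen bond forms, a carbon-oxygen bond forms, a carbon-carbon bond breaks and a hydrogen-oxygen bond breaks; the steps of its class, steps that start from two molecules, taken from a public data set and computed anew, all share this pattern of bonds between the same elements. The class takes in which changing bonds share an atom and leaves out all else in a structure; in size the members go up to 10 non-hydrogen atoms.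

Which bonds change between these atoms? C4-C7 breaks, and that parts the imine carbon from the epoxide fragment. H2-O2 breaks in methanol. C7-O2 forms, and C4-H2 forms.

Which atoms make up the ring at the saddle point? C4, C7, O2 and H2 form a ring of four atoms there.

What is new in the products? In `[H]/N=[CH:7]\[O:2]C` the new C7-O2 bond gives C7 the methoxy group in place of C4. In `CC1([CH3:4])CO1` the new C4-H2 bond makes C4 a methyl group, and the ring carbon of the epoxide now bears two methyl groups.

The two barriers told here count from the separated molecules; in this class two molecules meet at the saddle point; all at B3LYP-D3(BJ)/def2-SVP in the gas phase, the geometries and harmonic frequencies too. To the electronic barrier is added the change in zero-point energy, the energy that a molecule's vibrations keep even at absolute zero. -3.2 kcal/mol: that is the correction of this step, whose barrier is 69.8 kcal/mol in electronic energy and 66.6 kcal/mol with zero-point energy. -3.2 kcal/mol is the median correction over 66 of the class's steps, and -4.1 kcal/mol to -1.3 kcal/mol holds four in five of them; the step told here lies inside that range. On a further step of the class take 3.2 kcal/mol off the electronic barrier and keep a margin of 1.9 kcal/mol: that held in at least four of five counted steps. 69.8 kcal/mol less 3.2 kcal/mol leaves 66.6 kcal/mol; computed: 66.6 kcal/mol; the gap, 0.0 kcal/mol, lies inside the margin. B3LYP-D3(BJ)/def2-SVP puts this step's electronic barrier too low: on the same geometries ωB97M-V/def2-TZVP gives 79.4 kcal/mol.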